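`c1ccc(-n2nncc2OC[C:5](c2ccccc2)=[O:4])cc1.[RuH2:3]<-1<-2(<-[P](C(C)C)(CC[NH:1]1CC[P]2(C(C)C)C(C)C)C(C)C)<-[C-]#[O+]`

Next to Ru3 sit two hydrides, H3 among them, and the amine of the pincer carries H1 on N1. The partner is an aryloxy ketone, with O4 on C5 and a phenyl ring beside it, plus a methylene that leads to an ether of a phenyl triazole. Here is the step: `c1ccc(-n2nncc2OC[C:5](c2ccccc2)=[O:4])cc1.[RuH2:3]<-1<-2(<-[P](C(C)C)(CC[NH:1]1CC[P]2(C(C)C)C(C)C)C(C)C)<-[C-]#[O+]>>c1ccc(-n2nncc2OC[C@@H:5](c2ccccc2)[O-:4])cc1.[RuH+:3]<-1<-2(<-[P](C(C)C)(C(C)C)CC[NH:1]2CC[P]1(C(C)C)C(C)C)<-[C-]#[O+]`

In the starting complex Ru3 holds carbon monoxide and an amine pincer with two diisopropylphosphino arms. Energies and geometries come from a neural network potential named OrbMol v2. The two molecules make up a single complex at the start. What happens here is a hydride transfer from ruthenium to a carbonyl carbon, which gives an ion pair. In the drawing C5-H3 forms while Ru3-H3 breaks. This is a single step of the cycle, from a complex taken as formed. Now for the forecast.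

The forecaster saw the drawing, the kind of step, the method and a note on the starting form, and no number. The forecaster reasoned that H3, opposite a second hydride on Ru3, was unusually mobile, each hydride being a strong donor that weakens the bond across from it, and it judged that the electron-rich phosphino arms pushed further density onto the metal while the carbon monoxide, cis to H3, mattered little for this bond. It expected H1 to hold O4 by a hydrogen bond from the start and along the path, polarising the carbonyl, steering H3 toward C5 in an outer-sphere approach, and tightening as charge built on O4. It judged C5 made more electrophilic by the neighbouring aryloxy carbon, with the conjugated phenyl ring offsetting this slightly, and on that basis it expected a low barrier. The forecaster reasoned that separating charge in the gas phase was costly, but that the tight pair, the strong hydrogen bond, the vacant site on the metal attracting O4 and the new carbon-hydrogen bond recovered most of it, and it placed the end slightly uphill. With a reactive hydride and a modest energy change, it expected a fairly early saddle, with Ru3-H3 stretched only a little and C5-H3 still long.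

Now the calculation. At the saddle point C5-H3 reads 1.70 Å, and at the saddle point Ru3-H3 measures 1.77 Å. The forecast of 1.58 Å for C5-H3 at the saddle point came out 0.12 Å too short, and for Ru3-H3 at the transition state the guess stood at 1.87 Å, 0.10 Å too long. O4···H1 reads 1.79 Å in the transition structure, and at the transition state N1-H1 stands at 1.03 Å. The angle N1-H1-O4 measures 161° at the saddle point, and at the transition state the angle Ru3-H3-C5 comes to 146°. O4-C5 is 1.25 Å in the transition state, and Ru3-N1 is 2.18 Å at the transition state. No bond lengths are given for the start and the end, as too few were checked. At the end H1 is still on N1 and holds O4, and the two ions lie together as a pair. The drawing omits it, but at the end H3 is still held by Ru3 as well. OrbMol v2 was fitted to ωB97M-V/def2-TZVPD, and a small network taught at this level on like steps corrected the electronic energies. The electronic energies include no zero-point energy, while a hydrogen moves in this step. Barriers are counted from the starting minimum, in gas-phase electronic energy. The step takes a climb of 3.6 kcal/mol to the saddle point. The start is one located arrangement of the partners, in one conformer, which need not be the lowest. The second minimum sits 3.5 kcal/mol below the first. The guess for the barrier, 9.0 kcal/mol, lay 5.4 kcal/mol too high. On end minus start the forecaster gave 1.0 kcal/mol, which is 4.5 kcal/mol too high.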